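The forecaster could see the structures, the bonds that change, the level and the medium, and it could see no number of the calculation. Barrier, lengths and the look of the transition state were all left for it to reason out.

The step as drawn is `COC(OC)[C@@:3]1([C:4](C)=O)[CH:9]=[CH:6][CH:5]=[CH:8]1>>COC(OC)[C:3]1=[CH:8][CH:5]=[CH:6][C@H:9]1[C:4](C)=O`. The reactant has a five-membered carbon ring made of C3, C9, C6, C5 and C8. C3 is the saturated carbon of that ring and bears two groups: the acetyl group, bound through its carbonyl carbon C4, and the dimethoxymethyl group. C9 and C8 are the two ring neighbours of C3, and the ring has its double bonds at C9-C6 and C5-C8. On the right of the arrow, C4 is bound to C9, which still carries a hydrogen, and the dimethoxymethyl group stays on C3. C4-C3 breaks and C4-C9 forms. C3-C8 and C6-C5 are drawn double in the product, while C9-C6 and C5-C8 are drawn single there.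

The step drawn here, read from left to right, is a [1,5]-sigmatropic shift of an acyl group around a cyclopentadiene ring.

How high should the barrier be? The forecaster reasoned that an acyl group should migrate unusually easily. It argued that the carbonyl carbon could accept electron density from the diene into its pi system while staying partly bonded to both ring carbons. That should stabilise the transition state relative to an alkyl or hydrogen migration. It expected the acetal group to help as well, with the step running downhill once that group stood on a planar ring carbon. Its figure for the barrier would rest on these two arguments.

What should the transition state look like? The forecaster pictured C4 bridging C3 and C9 at a distance beyond a normal single bond. It expected an early transition state from a downhill step. It expected the breaking C4-C3 bond to be a little shorter than the forming C4-C9 bond.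

Now the calculation, beginning with the energy. Energies are given in electronic energy at ωB97M-V/def2-TZVP//B3LYP-D3(BJ)/def2-SVP in the gas phase, unless something else is named, and a barrier is counted from the minimum at the reactant end of the path. Which way does the step run overall? The two ends of the path are linked by a reaction energy in electronic energy between the minima at the two ends of the path at ωB97M-V/def2-TZVP//B3LYP-D3(BJ)/def2-SVP in the gas phase that comes to -4.4 kcal/mol.

What does a surrounding medium do to the climb? Going from the gas phase to the SMD (solvation model based on density) continuum model of toluene at B3LYP-D3(BJ)/def2-SVP, in electronic energy, moves the barrier, counted from the reactant at its lowest located minimum, by 0.0 kcal/mol, which counts as about the same. Going from the gas phase to the SMD (solvation model based on density) continuum model of acetonitrile at B3LYP-D3(BJ)/def2-SVP, in electronic energy, moves the barrier, counted from the reactant at its lowest located minimum, by 0.1 kcal/mol, which counts as about the same.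

How high is the climb itself, level by level? With the saddle point and the minima on both sides kept as optimised at B3LYP-D3(BJ)/def2-SVP, the barrier in electronic energy above the minimum at the reactant end of the path in the gas phase comes to 22.8 kcal/mol at B3LYP-D3(BJ)/def2-SVP, 23.7 kcal/mol at M06-2X/def2-TZVP, 25.3 kcal/mol at ωB97X-D/def2-SVP, 25.2 kcal/mol at ωB97X-D/def2-TZVP and 25.5 kcal/mol at ωB97M-V/def2-TZVP. The blind forecast of 16.0 kcal/mol for the barrier in electronic energy above the minimum at the reactant end of the path at ωB97M-V/def2-TZVP//B3LYP-D3(BJ)/def2-SVP in the gas phase lies 9.5 kcal/mol under the calculated value.

How many stages lie on the way up? The path runs in one stage.

How long are the two bonds to the acetyl carbon at the saddle point? C4 is bound to C3 with a C4-C3 distance of 1.55 Å at the reactant end of the path. The saddle point has a C4-C3 distance of 1.98 Å at the transition state. The forecast of 2.05 Å for C4-C3 is 0.07 Å longer than the calculated value and counts as a hit. The new bond comes in with a C4-C9 distance of 2.01 Å. The forecast of 2.25 Å for C4-C9 is 0.24 Å longer than the calculated value. C4-C9 at the transition state, 2.01 Å, and C4-C3, 1.98 Å, are about the same. The product then has a C4-C9 distance of 1.55 Å at the product end of the path.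

How far has the shift come at the saddle point? The bond orders are of Wiberg's kind, in the IAO basis and the charges are IAO charges, at B3LYP-D3(BJ)/def2-SVP. The bonds to the acetyl carbon stand as C4-C9 with a bond order of 0.35 at the transition state and C4-C3 with a bond order of 0.38. Two ring bonds appear as C3-C8 with a bond order of 1.32 and C6-C5 with a bond order of 1.39. Two further ring bonds appear as C9-C6 with a bond order of 1.41 and C5-C8 with a bond order of 1.47.

Set against the two ends of the path, the bonds to the acetyl carbon give a measure of position. C4-C9 stands at 37% of its change in bond order, and C4-C3 stands at 59% of its change in bond order. At the transition state, C4-C3 is further along than C4-C9. The two forming and breaking bonds have made 48% of their change in bond order on average at the transition state. The blind forecast that the transition state would be early does not hold: this is a central transition state.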